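What does this step build from its two molecules, and how does it stand within its class?

In `[N-:2]=[N+:3]=[O:9].COc1ccccc1C[C:7]#[CH:8]>>COc1ccccc1C[c:7]1[n:2][n:3][o:9][cH:8]1`, C7 is the inner carbon of a terminal alkyne and carries a methylene group that links it to a benzene ring, and C8, the end carbon of that alkyne, carries a hydrogen. As drawn, from left to right, this step is a 1,3-dipolar cycloaddition of nitrous oxide to an alkyne.

The nitrous oxide is a chain of three atoms joined by double bonds: N2 at one end bears a formal negative charge, N3 in the middle bears a formal positive charge, and O9 stands at the other end. The benzene ring of the alkyne carries a methoxy group on the carbon next to the one that bears the methylene group. The product side holds one molecule, with no formal charges. Two bonds are new: N2-C7 forms and O9-C8 forms. They close a ring of five atoms, in the sequence C7, N2, N3, O9, C8. O9-N3 drops to a single bond. C8-C7, a triple bond in the alkyne, drops to a double bond of the new ring.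

By reaction energy is meant the difference between the separate, relaxed molecules of the two sides; all energies are electronic energies in the gas phase; the geometries come from B3LYP-D3(BJ)/def2-SVP and stay the same at both levels. This step's reaction energy reads -46.7 kcal/mol at B3LYP-D3(BJ)/def2-SVP and -40.8 kcal/mol at B3LYP-D3(BJ)/def2-TZVP; the shift is +5.9 kcal/mol. Within the class, over 56 counted steps, shifts run from +5.3 kcal/mol to +6.7 kcal/mol in eight cases of ten, with a median of +5.8 kcal/mol; this step, one of those counted, lies inside that span. As to a further step of the class, the estimate of the reaction energy at B3LYP-D3(BJ)/def2-TZVP is the value at B3LYP-D3(BJ)/def2-SVP plus 5.8 kcal/mol, give or take 0.9 kcal/mol, that span's farthest reach from its median; it is the shift's spread that the margin measures: how near either level comes to the true value is another matter. This step by the rule: -46.7 kcal/mol plus 5.8 kcal/mol comes to -40.9 kcal/mol, against -40.8 kcal/mol at B3LYP-D3(BJ)/def2-TZVP; the two values lie 0.1 kcal/mol apart, inside the margin.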